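The groups at the reacting atoms, as drawn in `[H]/[N:4]=[CH:1]\C.C[C:5](N)=[CH2:9]>>C[C:5]1(N)[NH:4][CH:1](C)[CH2:9]1`: C1 bears a methyl group and a hydrogen, N4 a hydrogen, C5 a methyl group and an amino group, and C9 two hydrogens. This step is classed by the bonds that change in it: a carbon-carbon bond forms, a carbon-nitrogen bond forms, a carbon-carbon double bond becomes a single bond and a carbon-nitrogen double bond becomes a single bond; the other members are steps that start from two molecules, taken from a public data set and computed anew, that share this pattern. Membership goes by the changing bonds and by which of them share an atom, not by what else the molecules bear; the largest member has 10 non-hydrogen atoms.

The molecule holding C1 and N4 is an imine, with its double bond between those two atoms. As drawn, the hydrogen on N4 and the methyl group on C1 stand on the same side of that double bond. The molecule holding C5 and C9 is an enamine: its double bond joins C5 to the methylene end C9, and the amino group sits directly on C5. The pair holds two nitrogens, N4 of the imine and the unlabelled one of the amino group, and only N4 is a reacting atom.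

The ends pair crosswise. C9, the methylene end, bonds to the imine carbon: the new bond C9-C1 forms. C5 bonds to the imine nitrogen: the new bond C5-N4 forms. C5-C9 drops to a single bond, and C1-N4 drops to a single bond. At the saddle point these reacting atoms form a ring of four atoms.

The product is an azetidine, a saturated four-membered ring with N4 as its nitrogen, and N4 now bears its hydrogen and two ring bonds. C5 now carries two nitrogens, N4 and the amino group, beside its methyl group; C1 carries its methyl group and hydrogen; C9 is a ring methylene.

One level throughout, B3LYP-D3(BJ)/def2-SVP, geometries and harmonic frequencies included; 298.15 K, ideal gases at 1 atm each; in this class two molecules meet at the saddle point; each barrier is taken from the separated molecules. To reach a free energy of activation the electronic barrier is corrected for zero-point energy, for thermal enthalpy and, through minus the temperature times its change, for entropy. The electronic barrier of this step, 43.9 kcal/mol, becomes 57.3 kcal/mol in free energy: the correction amounts to +13.4 kcal/mol. At the saddle point the two partners travel and tumble as one body; the free motion that is lost shows in the entropy term, +13.4 kcal/mol by itself. Among 82 steps of this class the correction runs from +12.1 kcal/mol to +14.4 kcal/mol in four cases of five, with +13.4 kcal/mol as its median; the step told here lies inside that range. On a further step of the class add 13.4 kcal/mol to the electronic barrier and keep a margin of 1.3 kcal/mol: that held in at least four of five counted steps. Here: 57.3 kcal/mol by the sum, 57.3 kcal/mol by the calculation: 0.0 kcal/mol apart, inside the margin.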